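The step as drawn is `C1CC1[N+:5]#[C-:11].Cl[c:3]1[n:1][n:6][c:8](Cl)[n:4][n:7]1>>Cl[C@:3]12/[C:11](=[N:5]\C3CC3)[C@:8](Cl)([N:6]=[N:1]1)[N:4]=[N:7]2`. Each of the ring carbons C3 and C8 carries a chlorine atom and stands between two ring nitrogens. The tetrazine ring holds six atoms, four of them nitrogen. The terminal carbon C11 carries no other group and is bonded to N5 alone, and N5 bears the cyclopropyl ring.

As drawn, from left to right, this step is a [4+1] cycloaddition of an isocyanide to a 1,2,4,5-tetrazine.

C11 takes up both new bonds: C11-C3 and C11-C8 form, and C11 becomes a bridge of one atom between C3 and C8. In the old ring, C3-N1, C3-N7, C8-N6 and C8-N4 drop to single bonds, while N6-N1 and N7-N4 rise to double bonds. In the product N5 stays on C11 through a double bond, and the two chlorine atoms and the cyclopropyl ring stay where they were.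

How high is the saddle point between these two ends? And what does one answer to that question depend on?

What follows is electronic energy at ωB97M-V/def2-TZVP on geometries from B3LYP-D3(BJ)/def2-SVP in the gas phase, with each barrier counted from the separated molecules, wherever nothing else is named. The calculation places the saddle point at a 13.2 kcal/mol barrier at ωB97M-V/def2-TZVP//B3LYP-D3(BJ)/def2-SVP in the gas phase, in electronic energy, above the separated molecules.

What happens to this figure once the nuclei vibrate? Beside the bare value stands a 14.3 kcal/mol barrier at ωB97M-V/def2-TZVP//B3LYP-D3(BJ)/def2-SVP in the gas phase, in electronic energy with zero-point energy, above the separated molecules. The next rung of the ladder brings a 13.9 kcal/mol barrier at ωB97M-V/def2-TZVP//B3LYP-D3(BJ)/def2-SVP in the gas phase, in enthalpy, above the separated molecules.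

The rung above it is the quantity that enters the rate constant: the difference between the transition state and the species it starts from, at a given temperature and standard state, with the thermal motion of both counted in. For this step that rung holds a 25.8 kcal/mol barrier at ωB97M-V/def2-TZVP//B3LYP-D3(BJ)/def2-SVP in the gas phase, in free energy (harmonic, 1 atm), above the separated molecules. What of the treatment of the soft vibrations? The alternative treatment yields a 26.8 kcal/mol barrier at ωB97M-V/def2-TZVP//B3LYP-D3(BJ)/def2-SVP in the gas phase, in free energy (low modes after Grimme, 1 atm), above the separated molecules.

The standard state remains open. On the other choice of standard state, the step comes out with a 23.9 kcal/mol barrier at ωB97M-V/def2-TZVP//B3LYP-D3(BJ)/def2-SVP in the gas phase, in free energy (harmonic, 1 M), above the separated molecules. Its counterpart is a 25.0 kcal/mol barrier at ωB97M-V/def2-TZVP//B3LYP-D3(BJ)/def2-SVP in the gas phase, in free energy (low modes after Grimme, 1 M), above the separated molecules.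

From where is the count made? The two partners also form a complex, a minimum at the reactant end of the path. From that minimum the step has a 19.7 kcal/mol barrier at ωB97M-V/def2-TZVP//B3LYP-D3(BJ)/def2-SVP in the gas phase, in electronic energy, above the complex of the two partners. On the same footing, the free-energy count gives a 21.6 kcal/mol barrier at ωB97M-V/def2-TZVP//B3LYP-D3(BJ)/def2-SVP in the gas phase, in free energy (harmonic, 1 M), above the complex of the two partners.

How far apart do the two zeros lie? Counted from the complex of the two partners the barrier in electronic energy at B3LYP-D3(BJ)/def2-SVP in the gas phase is 9.5 kcal/mol higher than counted from the separated molecules. Keep basis-set superposition in mind: with a double-zeta basis, partners that sit close use each other's basis functions, so the complex and the saddle point both come out a few kcal/mol too low relative to the separated molecules.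

Where does the step lead? The path shows a 3.3 kcal/mol reaction energy at B3LYP-D3(BJ)/def2-SVP in the gas phase, in electronic energy, between the minima at the two ends of the path. The step has a 1.8 kcal/mol reaction energy at ωB97M-V/def2-TZVP//B3LYP-D3(BJ)/def2-SVP in the gas phase, in electronic energy, between the minima at the two ends of the path.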